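Take the two molecules as drawn. In `CO[CH:4]=[CH2:8]` a methoxy group sits on C4, one end of the double bond, and C8 at the other end is a bare methylene end. In `Clc1ccc([C:10](=[O:7])[O:6][OH:1])cc1` the carbonyl carbon C10 stands on a ring that carries a chlorine on the opposite side. C10 also bears O7 and O6, and O6 is joined to O1, which carries H1.

Now you can write the step: `CO[CH:4]=[CH2:8].Clc1ccc([C:10](=[O:7])[O:6][OH:1])cc1>>CO[C@H:4]1[CH2:8][O:1]1.Clc1ccc([C:10]([OH:7])=[O:6])cc1`.

The step drawn here, read from left to right, is an epoxidation of an alkene by a peracid (the Prilezhaev reaction).

What has to change? Three bonds form: C8-O1, C4-O1 and H1-O7. Two bonds break: O1-H1 and O1-O6. C8-C4 drops to a single bond, C10-O7 drops to a single bond, and O6-C10 rises to a double bond.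

What would you expect from these structures? The forecaster reasoned that the methoxy group would push electron density into the double bond. The peracid should act as the electrophile, so the barrier should sit below that of a plain terminal alkene. The chlorine was thought to nudge the barrier down as well. The forecaster expected a real activation all the same.

And the energy of the whole step? The forecaster reasoned that a weak oxygen-oxygen bond would be traded for two carbon-oxygen bonds. It reasoned that a strong acid hydroxyl would replace the peroxy hydroxyl. The three-membered ring should offset only part of that gain.

Before you meet a number, you need one convention: unless something else is named, an energy here is an electronic energy at ωB97M-V/def2-TZVP on geometries from B3LYP-D3(BJ)/def2-SVP in the gas phase and a barrier is counted from the separated molecules. The calculation finds a barrier that comes to 20.0 kcal/mol above the separated molecules, in electronic energy at ωB97M-V/def2-TZVP//B3LYP-D3(BJ)/def2-SVP in the gas phase. The blind forecast of 12.0 kcal/mol for the barrier in electronic energy above the separated molecules at ωB97M-V/def2-TZVP//B3LYP-D3(BJ)/def2-SVP in the gas phase turned out 8.0 kcal/mol too low.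

From where do you count? The two partners also form a complex at the reactant end of the path, and from that minimum you get a barrier that comes to 24.7 kcal/mol above the complex of the two partners, in electronic energy at ωB97M-V/def2-TZVP//B3LYP-D3(BJ)/def2-SVP in the gas phase.

Now keep the geometries and change the level. The barrier in electronic energy above the separated molecules in the gas phase, always with the saddle point and the minima on both sides as optimised at B3LYP-D3(BJ)/def2-SVP, comes to 8.3 kcal/mol at B3LYP-D3(BJ)/def2-SVP, 9.8 kcal/mol at B3LYP-D3(BJ)/def2-TZVP, 23.6 kcal/mol at M06-2X/def2-TZVP, 19.3 kcal/mol at ωB97X-D/def2-TZVP and 20.0 kcal/mol at ωB97M-V/def2-TZVP. What does each change do, set against the level of the geometries? Set against B3LYP-D3(BJ)/def2-SVP, B3LYP-D3(BJ)/def2-TZVP//B3LYP-D3(BJ)/def2-SVP raises the barrier, counted from the separated molecules, by 1.5 kcal/mol; both barriers are in electronic energy in the gas phase. Next, set against B3LYP-D3(BJ)/def2-SVP, ωB97X-D/def2-TZVP//B3LYP-D3(BJ)/def2-SVP raises the barrier, counted from the separated molecules, by 11.0 kcal/mol; both barriers are in electronic energy in the gas phase. Then, set against B3LYP-D3(BJ)/def2-SVP, M06-2X/def2-TZVP//B3LYP-D3(BJ)/def2-SVP raises the barrier, counted from the separated molecules, by 15.3 kcal/mol; both barriers are in electronic energy in the gas phase.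

What happens when you surround the molecules with a continuum? The barrier, counted from the separated molecules, moves by 0.9 kcal/mol on the way from the gas phase into a conductor-like polarizable continuum model of toluene, at B3LYP-D3(BJ)/def2-SVP, in electronic energy: the two values count as about the same. For the second medium, the barrier, counted from the separated molecules, falls by 1.9 kcal/mol on the way from the gas phase into a conductor-like polarizable continuum model of acetonitrile, at B3LYP-D3(BJ)/def2-SVP, in electronic energy.

Where does the step lead? The step has a -55.4 kcal/mol reaction energy between the minima at the two ends of the path, in electronic energy at B3LYP-D3(BJ)/def2-SVP in the gas phase. You also find a -54.7 kcal/mol reaction energy between the minima at the two ends of the path, in electronic energy at ωB97M-V/def2-TZVP//B3LYP-D3(BJ)/def2-SVP in the gas phase. The calculation adds a -50.0 kcal/mol reaction energy between the separate, relaxed molecules of the two sides, in electronic energy at ωB97M-V/def2-TZVP//B3LYP-D3(BJ)/def2-SVP in the gas phase. The blind forecast of -50.0 kcal/mol for the reaction energy in electronic energy between the separate, relaxed molecules of the two sides at ωB97M-V/def2-TZVP//B3LYP-D3(BJ)/def2-SVP in the gas phase turned out exactly right, which counts as a hit.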